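Student: When people quote "the barrier" for this step, which number do they actually mean?

Tutor: Let us look at what has to change in `C[C:5]1=[C:6]([N+](=O)[O-])[C:1](=[O:8])[C:3](=[O:9])[O:2]1>>C[C:5]([C:6]([N+](=O)[O-])=[C:1]=[O:8])=[O:2].[C-:3]#[O+:9]`. Two bonds have to break, O2-C3 and C3-C1, and that releases C3 with O9 as carbon monoxide. The drawn ring has five members, and it opens. The atoms left behind rearrange their bonds: O2-C5 rises to a double bond, C1-C6 rises to a double bond, and C6-C5 drops to a single bond. C3-O9 goes from the double bond drawn on the left to the triple bond of carbon monoxide.

The step drawn here, read from left to right, is a loss of carbon monoxide from a furan-2,3-dione to an alpha-oxoketene.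

Two questions are now open. How high is the saddle point between these two ends? And once a number stands, which kind of energy does it belong to, and from which starting point is it counted?

To begin with, the level is ωB97M-V/def2-TZVP//B3LYP-D3(BJ)/def2-SVP in the gas phase and the energies are given in electronic energy, unless something else is named; a barrier is counted from the reactant at its lowest located minimum. On this footing the step faces a barrier in electronic energy above the reactant at its lowest located minimum at ωB97M-V/def2-TZVP//B3LYP-D3(BJ)/def2-SVP in the gas phase that comes to 26.5 kcal/mol.

Zero-point energy is the vibrational energy that a molecule keeps even in its lowest vibrational state. With that term included, the step has a barrier in electronic energy with zero-point energy above the reactant at its lowest located minimum at ωB97M-V/def2-TZVP//B3LYP-D3(BJ)/def2-SVP in the gas phase that comes to 23.9 kcal/mol.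

Enthalpy is the next kind, and here the calculation places the saddle point at a barrier in enthalpy above the reactant at its lowest located minimum at ωB97M-V/def2-TZVP//B3LYP-D3(BJ)/def2-SVP in the gas phase that comes to 24.5 kcal/mol.

Free energy comes after that, and it offers several choices. Taking every vibration as harmonic, the step has a barrier in free energy (harmonic, 1 atm) above the reactant at its lowest located minimum at ωB97M-V/def2-TZVP//B3LYP-D3(BJ)/def2-SVP in the gas phase that comes to 23.9 kcal/mol. With the low modes treated separately, the step has a barrier in free energy (low modes after Grimme, 1 atm) above the reactant at its lowest located minimum at ωB97M-V/def2-TZVP//B3LYP-D3(BJ)/def2-SVP in the gas phase that comes to 23.8 kcal/mol.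

The standard state is one more choice. The harmonic treatment then gives a barrier in free energy (harmonic, 1 M) above the reactant at its lowest located minimum at ωB97M-V/def2-TZVP//B3LYP-D3(BJ)/def2-SVP in the gas phase that comes to 23.9 kcal/mol. With the low modes treated separately as well, we arrive at a barrier in free energy (low modes after Grimme, 1 M) above the reactant at its lowest located minimum at ωB97M-V/def2-TZVP//B3LYP-D3(BJ)/def2-SVP in the gas phase that comes to 23.8 kcal/mol.

Now the starting point. A single molecule enters this step, and the path begins at a minimum of its own. Here the step has a barrier in electronic energy above the minimum at the reactant end of the path at ωB97M-V/def2-TZVP//B3LYP-D3(BJ)/def2-SVP in the gas phase that comes to 26.5 kcal/mol.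

Finally, we come to the far end of the path, which holds the alpha-oxoketene and carbon monoxide.

The step has a reaction energy of 16.3 kcal/mol in electronic energy between the minima at the two ends of the path at B3LYP-D3(BJ)/def2-SVP in the gas phase.

The step ends with a reaction energy of 10.0 kcal/mol in electronic energy between the minima at the two ends of the path at ωB97M-V/def2-TZVP//B3LYP-D3(BJ)/def2-SVP in the gas phase.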